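Bonds to make and bonds to break: in `N[O:1][CH2:9][C@H:4](N)[N:6](N)O>>N[O:1][C@H:4](N)[CH2:9][N:6](N)O`, C9-N6 and C4-O1 form, while C9-O1 and C4-N6 break. What changes in this step is this: a carbon-nitrogen bond forms, a carbon-oxygen bond forms, a carbon-nitrogen bond breaks and a carbon-oxygen bond breaks; the class of this step holds steps that start from one molecule, taken from two public data sets and computed anew, that share one pattern of such changes with it. The sorting looks at the changing bonds and at which of them share an atom, at nothing beyond in the molecule; the members hold up to 10 non-hydrogen atoms.

What do you have at the start? The reactant is an open chain with no ring in it. Begin at O1, which carries an amino group on one side and the methylene carbon C9 on the other. C9 is bonded to C4, and what does C4 carry? One hydrogen, an amino group and N6, and C4 is drawn as a stereocentre, so you see two nitrogens on one carbon. N6 in turn bears an amino group and a hydroxy group. Which atoms take part in the change? You have four of them: O1, C9, C4 and N6. At the saddle point these reacting atoms form a ring of four atoms. And what is new in the product? C4 now bears O1 where it bore N6, so that carbon holds an oxygen and a nitrogen, and C9 now bears N6 where it bore O1.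

Gas phase, electronic energies, barriers from the minimum at the reactant end of the path; the geometries come from B3LYP-D3(BJ)/def2-SVP. At B3LYP/def2-SVP this step's barrier is 76.0 kcal/mol, at B3LYP-D3(BJ)/def2-SVP 75.9 kcal/mol: a move by -0.1 kcal/mol. For that change the class's median is -0.2 kcal/mol over 107 steps computed alike; eight of ten lie between -0.8 kcal/mol and +0.3 kcal/mol; this step lies inside that span. The class's median move is small, -0.2 kcal/mol, so it is the allowance that counts; what carries over to a next step computed alike is the barrier at B3LYP/def2-SVP plus the class's median, with an allowance of 0.6 kcal/mol, as an estimate of the barrier at B3LYP-D3(BJ)/def2-SVP: it held in eight of ten or more of these steps. If nothing is added, this step's barrier at B3LYP/def2-SVP is 0.1 kcal/mol off the one at B3LYP-D3(BJ)/def2-SVP; the class's median added gives a sum of 75.8 kcal/mol, 0.1 kcal/mol away: within the allowance. This step is itself among the 107 steps counted.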